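Which groups sit on or next to the reacting atoms in `C1CC1[N+:7](=[CH2:6])[O-:8].FC(F)(F)[N:1]=[CH2:2]>>FC(F)(F)[N:1]1[CH2:6][N:7](C2CC2)[O:8][CH2:2]1`? N7 carries a cyclopropyl group and a formal positive charge. Its neighbour O8 carries a formal negative charge. C6 is a methylene end, double-bonded to N7. In the partner, N1 carries the trifluoromethyl group, and C2 is a methylene end, double-bonded to N1.

What is the step as drawn? The step drawn here, read from left to right, is a 1,3-dipolar cycloaddition of a nitrone to an imine.

What stands on each side? The left side holds two separate molecules: the nitrone, with its chain of C6, N7 and O8, and the imine, with the trifluoromethyl group on its nitrogen. The right side holds one molecule, a five-membered ring built from two nitrogens, one oxygen and two carbons.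

Which bonds are new, and which are gone? Two bonds form. C6-N1 joins the methylene end of the nitrone to the imine nitrogen, and O8-C2 joins the nitrone oxygen to the methylene end of the imine. C6-N7 drops to a single bond, and N1-C2 drops to a single bond.

What becomes of the formal charges? The product carries none, on N7 or on O8.

The energies are electronic, in the gas phase; both levels are run on one set of geometries, from B3LYP-D3(BJ)/def2-SVP; by reaction energy is meant the difference between the separate, relaxed molecules of the two sides. This step's reaction energy is -29.0 kcal/mol at B3LYP-D3(BJ)/def2-SVP and -21.5 kcal/mol at B3LYP-D3(BJ)/def2-TZVP; the shift is +7.5 kcal/mol. Among the 73 steps counted for this class, the shift has its median at +7.7 kcal/mol; +6.9 kcal/mol to +9.6 kcal/mol holds eight of ten; this step is among those counted and lies inside that span. For a further step of this class, add 7.7 kcal/mol to the value at B3LYP-D3(BJ)/def2-SVP, and the result estimates its reaction energy at B3LYP-D3(BJ)/def2-TZVP, allowing 1.9 kcal/mol (how far the span above reaches from its median); such a margin covers the move from one level to the other and says nothing of the error left at the second. For this step the rule yields -29.0 kcal/mol plus 7.7 kcal/mol, that is -21.3 kcal/mol; the calculation at B3LYP-D3(BJ)/def2-TZVP has -21.5 kcal/mol, a gap of 0.2 kcal/mol, inside the margin.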